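Start with the bonds that have to be made and broken in `FC(F)(F)[C:4]([CH:9]=[CH2:8])=[O:7].CCO[CH:1]=[CH2:3]>>CCO[C@H:1]1[CH2:8][CH:9]=[C:4](C(F)(F)F)[O:7][CH2:3]1`. As drawn, from left to right, this step is a hetero-Diels-Alder reaction of a heterodiene with an alkene. Two bonds form: C8-C1 and O7-C3. The remaining four changes are changes of bond order. C8-C9 drops to a single bond, C4-O7 drops to a single bond, C1-C3 drops to a single bond, and C9-C4 rises to a double bond.

Now the molecules. The heterodiene is a vinyl ketone, and its four reacting atoms run in a chain: O7, C4, C9, C8. O7 is the carbonyl oxygen on C4, and C9 and C8 are the vinyl carbons. C4 also carries the trifluoromethyl group, C9 bears one hydrogen, and C8 is a methylene end with two hydrogens. The alkene is ethyl vinyl ether, with C1 and C3 as its two double-bonded carbons. C1 bears the ethoxy group and one hydrogen, and C3 is a methylene end with two hydrogens. So the pairing as drawn is this: the methylene end of the heterodiene goes to the ethoxy-bearing carbon of the alkene, and the carbonyl oxygen goes to the methylene end of the alkene.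

New in the product is a six-membered ring of five carbons and one oxygen. O7 is now the ring oxygen, joined to C4 and C3. C4 keeps the trifluoromethyl group and has its double bond to C9, which makes the ring an enol ether. C1 keeps the ethoxy group and is now a stereocentre, drawn with one configuration.

Both barriers are electronic energies in the gas phase, counted from the separated molecules, on geometries from B3LYP-D3(BJ)/def2-SVP. From M06-2X/def2-TZVP to ωB97M-V/def2-TZVP this step's barrier goes from 25.2 kcal/mol to 25.8 kcal/mol: by +0.6 kcal/mol. Its class, 153 steps computed alike, has a median of +0.4 kcal/mol for that change, with eight of ten from 0.0 kcal/mol to +0.8 kcal/mol: this step lies inside that span. Between M06-2X/def2-TZVP and ωB97M-V/def2-TZVP the class's median move is small, +0.4 kcal/mol: on a next step of this class computed alike it is the allowance that counts: 0.4 kcal/mol around the barrier at M06-2X/def2-TZVP with the median added, as in eight of ten or more of these steps. For this step the sum is 25.6 kcal/mol and the barrier at ωB97M-V/def2-TZVP 25.8 kcal/mol: 0.2 kcal/mol apart, within the allowance; without the median added the miss is 0.6 kcal/mol; this step is itself among the 153 steps counted.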